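Start with the ring in which the bonds change, and read it out of the reaction as drawn: `Fc1cccc(/[CH:7]=[CH:4]\[CH2:5][O:3][CH:9]=[CH2:1])c1>>Fc1cccc([C@H:7]([CH2:1][CH:9]=[O:3])[CH:4]=[CH2:5])c1`. At the transition state the reacting atoms C1, C9, O3, C5, C4 and C7 form a ring of six atoms, and its shape is a chair.

What do you have on the left? An open chain: the vinyl end C1 is double-bonded to C9, C9 is bonded to the ether oxygen O3, O3 is bonded to the methylene carbon C5, C5 is bonded to C4, and C4 is double-bonded to C7. C7 carries the aryl ring, and the fluorine stands meta to that chain on the ring. The double bond at C7 is drawn cis, with C5 and the aryl ring on the same side.

Which atoms are the ends of the chain? C1 and C7, and these two are the ones that meet: C1-C7 forms. Which bond goes? The one in the middle of the chain: O3-C5 breaks. So the chain is joined at its ends and cut at its centre, and you can count one bond formed and one broken. The two double bonds of the chain each shift along it by one position.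

Now look at the right. C9 is an aldehyde carbon with O3 double-bonded to it, and C1 is a methylene carbon between C9 and C7. C4 and C5 make up a new vinyl group on C7. C7 therefore bears four different groups: the aryl ring, a hydrogen, the vinyl group and the methylene carbon C1. It is a stereocentre, drawn with one configuration. The aryl ring and its fluorine take part in none of the bond changes, and the product is an isomer of the reactant.

How high is the barrier of this step? No structure was relaxed in a solvent: each number there rests on single points at the gas-phase geometries and is set against the gas phase; energies are electronic, at B3LYP-D3(BJ)/def2-SVP, the barrier counted from the minimum at the reactant end of the path; 0.5 kcal/mol or less counts as about the same. For the chair saddle point the calculation gives a barrier of 28.0 kcal/mol in the gas phase. In acetonitrile the conductor-like model lowers the barrier by 0.8 kcal/mol and SMD lowers it by 0.2 kcal/mol: the second counts as about the same as in the gas phase. In toluene the conductor-like model lowers the barrier by 0.4 kcal/mol and SMD leaves it unchanged to the tenth of a kcal/mol: both count as about the same as in the gas phase. Acetonitrile and toluene leave the barrier about where the other does, 0.4 kcal/mol apart, both in the conductor-like model. The charges are IAO charges. The labelled atoms are the five carbons and the one oxygen of the chain as drawn, C1, C9, O3, C5, C4 and C7, and at them C1-C7 forms, O3-C5 breaks, C9-O3 rises to a double bond, C5-C4 rises to a double bond, C1-C9 drops to a single bond and C4-C7 drops to a single bond. At the transition state the labelled atoms bear 0.17 e more charge, signs aside, than at the reactant end of the path. In every 100 steps computed alike whose labelled atoms bear over 0.10 e more charge, signs aside, at the transition state, acetonitrile in the conductor-like model lowers the barrier in 64, raises it in 16 and leaves it about the same in 20: this step belongs to the 64 with the lower barrier; in SMD acetonitrile leaves this step's barrier about the same.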